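In `C[C:9]#[CH:8].COC(=O)c1ccc([S:4][OH:6])cc1>>COC(=O)c1ccc([S@@:4]([C:9](C)=[CH2:8])=[O:6])cc1`, the bonds to be made are C8-H6 and C9-S4 and the bond to be broken is O6-H6: H6 passes from O6 to C8 and S4 attaches to C9. One partner is propyne, a terminal alkyne of three carbons. C8 is its end carbon and carries a hydrogen of its own; C9 is the inner carbon of the triple bond and carries the methyl group. The other molecule is an arene sulfenic acid, with S4 bonded to a benzene ring and to O6, and O6 carrying H6. The ring position opposite the sulfur bears a methyl ester group, joined through its carbonyl carbon, and the two ring positions next to the sulfur-bearing carbon carry hydrogen. In the product, S4 bears the ring, C9 and O6, with O6 stripped of its hydrogen and drawn doubly bonded to S4. C9 bears S4 and the methyl group; C8, drawn doubly bonded to C9, bears two hydrogens, the former H6 among them.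

The numbers of 37 reactions of our own computing, each, as drawn, a syn addition of a sulfenic acid to an alkyne over five centres, giving the vinyl sulfoxide, stand together on a card (a summary in numbers, counted over reactions of one class) of this reaction's class; they all pair ethyne with a sulfenic acid, or a terminal alkyne with methanesulfenic acid or another sulfenic acid; their size: 10 to 16 non-hydrogen atoms in all. Among the card's reactions the group on the triple bond and the group on the sulfur of a sulfenic acid change. A barrier counts from the separated molecules; all energies are electronic, at ωB97M-V/def2-TZVP//B3LYP-D3(BJ)/def2-SVP in the gas phase. The card's median barrier is 13.1 kcal/mol, and eight of ten of its barriers lie between 11.6 kcal/mol and 16.1 kcal/mol. Estimating each member by the median of all the others gives a mean absolute error of 1.6 kcal/mol, and 73% of the members come out within two kcal/mol. The card's estimate for this reaction, made without it, comes to 13.0 kcal/mol. This reaction's own calculation finds a barrier of 13.6 kcal/mol. Of the card's barriers eight in ten fill a range, and this one lies inside it. The estimate came out 0.6 kcal/mol too low, a miss smaller than the card's mean error of 1.6 kcal/mol. At the saddle point, C8-H6 spans 1.38 Å to 1.49 Å over the card's middle eight tenths, is estimated at 1.44 Å and calculated at 1.38 Å; C9-S4 spans 2.36 Å to 2.46 Å over the card's middle eight tenths, is estimated at 2.39 Å and calculated at 2.46 Å; O6-H6 spans 1.13 Å to 1.21 Å over the card's middle eight tenths, is estimated at 1.17 Å and calculated at 1.22 Å.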